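A: The bonds at stake in `COCc1ccc[c:8]([O:2][C:4](C)=[S:1])c1>>COCc1ccc[c:8]([S:1][C:4](C)=[O:2])c1` are C8-S1, which forms, and C8-O2, which breaks.

B: What else changes in the drawing?

A: Read the reactant along the chain. C8 is a ring carbon, it carries O2, O2 is bonded to C4, and C4 bears a methyl group and a double bond to S1. In the product, C8 carries S1, S1 is bonded to C4, and C4 bears the same methyl group and a double bond to O2. O2-C4 rises to a double bond, and C4-S1 drops to a single bond.

B: And the methoxymethyl group on the ring?

A: It stays where it is drawn, on its own ring carbon, on both sides of the arrow. As drawn, from left to right, this step is a 1,3 shift of an aryl group from oxygen to sulfur in O-aryl thiono compounds.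

B: Where do the structures come from?

A: The saddle point and the minima on both sides were optimised at B3LYP-D3(BJ)/def2-SVP in the gas phase. Every other level we take up is a single point on those structures.

B: Then three questions are open. How high is the saddle point above the reactant? Where does the product stand against the reactant? And how far do those numbers differ from level to level?

A: Let me fix the convention. Unless something else is named, barriers are counted from the reactant at its lowest located minimum and given in electronic energy, in the gas phase, at B3LYP-D3(BJ)/def2-SVP. The step itself has a 41.7 kcal/mol barrier in electronic energy above the reactant at its lowest located minimum at B3LYP-D3(BJ)/def2-SVP in the gas phase.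

B: And the product?

A: The two ends are separated by a reaction energy that comes to -11.7 kcal/mol in electronic energy between the reactant and the product, each at its lowest located minimum at B3LYP-D3(BJ)/def2-SVP in the gas phase.

B: Keep the method and change the basis set. What does B3LYP-D3(BJ)/def2-TZVP give?

A: Single points there return a 39.7 kcal/mol barrier in electronic energy above the reactant at its lowest located minimum at B3LYP-D3(BJ)/def2-TZVP//B3LYP-D3(BJ)/def2-SVP in the gas phase. The two ends come out with a reaction energy that comes to -13.6 kcal/mol in electronic energy between the reactant and the product, each at its lowest located minimum at B3LYP-D3(BJ)/def2-TZVP//B3LYP-D3(BJ)/def2-SVP in the gas phase.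

B: Set that barrier against the starting level.

A: In electronic energy in the gas phase, the change from B3LYP-D3(BJ)/def2-SVP to B3LYP-D3(BJ)/def2-TZVP//B3LYP-D3(BJ)/def2-SVP lowers the barrier, counted from the reactant at its lowest located minimum, by 2.0 kcal/mol.

B: Now another method, with its two basis sets. Take M06-2X/6-311+G(d,p) to begin with.

A: For this one the step has a 45.8 kcal/mol barrier in electronic energy above the reactant at its lowest located minimum at M06-2X/6-311+G(d,p)//B3LYP-D3(BJ)/def2-SVP in the gas phase. Its figure for the two ends is a reaction energy that comes to -11.1 kcal/mol in electronic energy between the reactant and the product, each at its lowest located minimum at M06-2X/6-311+G(d,p)//B3LYP-D3(BJ)/def2-SVP in the gas phase.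

B: What is the shift?

A: In electronic energy in the gas phase, the change from B3LYP-D3(BJ)/def2-SVP to M06-2X/6-311+G(d,p)//B3LYP-D3(BJ)/def2-SVP raises the barrier, counted from the reactant at its lowest located minimum, by 4.1 kcal/mol.

B: And M06-2X/def2-TZVP?

A: Here the single points return a 46.4 kcal/mol barrier in electronic energy above the reactant at its lowest located minimum at M06-2X/def2-TZVP//B3LYP-D3(BJ)/def2-SVP in the gas phase. The ends are separated by a reaction energy that comes to -11.2 kcal/mol in electronic energy between the reactant and the product, each at its lowest located minimum at M06-2X/def2-TZVP//B3LYP-D3(BJ)/def2-SVP in the gas phase. In electronic energy in the gas phase, the change from B3LYP-D3(BJ)/def2-SVP to M06-2X/def2-TZVP//B3LYP-D3(BJ)/def2-SVP raises the barrier, counted from the reactant at its lowest located minimum, by 4.7 kcal/mol.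

B: One method remains, ωB97X-D/6-311+G(d,p). What does it say of the saddle point and the product?

A: The step has a 43.8 kcal/mol barrier in electronic energy above the reactant at its lowest located minimum at ωB97X-D/6-311+G(d,p)//B3LYP-D3(BJ)/def2-SVP in the gas phase. For the two ends there is a reaction energy that comes to -12.5 kcal/mol in electronic energy between the reactant and the product, each at its lowest located minimum at ωB97X-D/6-311+G(d,p)//B3LYP-D3(BJ)/def2-SVP in the gas phase. In electronic energy in the gas phase, the change from B3LYP-D3(BJ)/def2-SVP to ωB97X-D/6-311+G(d,p)//B3LYP-D3(BJ)/def2-SVP raises the barrier, counted from the reactant at its lowest located minimum, by 2.1 kcal/mol.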